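What sits on the atoms that react? You can read it straight off the drawing: `C[c:2]1[cH:3][cH:1]c(=O)o[cH:5]1.CC(C)(C)[C:9]#[CH:7]>>CC(C)(C)[C:9]1=[CH:7][C@H:5]2OC(=O)[C@@H:1]1[CH:3]=[C:2]2C`. The step drawn here, read from left to right, is a Diels-Alder reaction of a 2-pyrone with an alkyne.

Take the pyrone. Its ring holds five carbons and one oxygen, and the ring oxygen and the carbonyl carbon form an ester group inside the ring. C5 bears one hydrogen and is bonded directly to the ring oxygen. C1 bears one hydrogen and is bonded directly to the carbonyl carbon. C3 also bears one hydrogen, and C2 carries the methyl group. And the alkyne? It is a terminal one: C7 bears a hydrogen, and C9 carries the tert-butyl group.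

Which atoms meet? Two bonds form, C1-C9 and C5-C7. The alkyne carbon with the tert-butyl group joins the ring carbon beside the carbonyl carbon, and the alkyne carbon with the hydrogen joins the ring carbon beside the ring oxygen.

What happens to the bonds between them? As drawn, the pyrone has double bonds at C1-C3 and C2-C5, with the single bond C3-C2 between them. C1-C3 drops to a single bond, C2-C5 drops to a single bond, and C3-C2 rises to a double bond. On the alkyne, the triple bond C9-C7 drops to a double bond. The bonds of the ester group stay as drawn.

What is new in the product, `C[C:2]1=[CH:3][C@H:1]2C(=O)O[C@@H:5]1[CH:7]=[C:9]2C(C)(C)C`? It has a six-membered carbon ring made of C1, C9, C7, C5, C2 and C3, with the ester group spanning C1 and C5 as a bridge. C1 and C5 each now bear four single bonds, one of them to hydrogen, and C3-C2 and C9-C7 are the two double bonds of the new ring.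

Electronic energies in the gas phase, barriers from the separated molecules; both levels on geometries from B3LYP-D3(BJ)/def2-SVP. This step's barrier is 23.7 kcal/mol at M06-2X/def2-TZVP and 23.2 kcal/mol at ωB97M-V/def2-TZVP: it moves by -0.5 kcal/mol. In its class, 30 steps computed alike, the same change comes to -0.6 kcal/mol in the median and to between -1.0 kcal/mol and -0.2 kcal/mol in eight of ten: this step lies inside that span. What to allow for on a next step of this class computed alike: 0.4 kcal/mol around the barrier at M06-2X/def2-TZVP with the class's median added, as in eight of ten or more of these steps. On this step itself 23.7 kcal/mol with the median added gives 23.1 kcal/mol, 0.1 kcal/mol from the 23.2 kcal/mol at ωB97M-V/def2-TZVP: within that allowance; without the median added the miss is 0.5 kcal/mol; this step is one of the 30 steps counted.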